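Five atoms make up the ring in which the bonds change at the saddle point of the reaction `[CH2:3]=[N+:4]=[N-:6].CC(C)C[CH:2]=[C:7](C)C>>CC(C)C[C@@H:2]1[N:6]=[N:4][CH2:3][C:7]1(C)C`: C3, N4 and N6 from the diazo compound, C2 and C7 from the alkene. As drawn, from left to right, this step is a 1,3-dipolar cycloaddition of a diazo compound to an alkene.

In the diazo compound `[CH2:3]=[N+:4]=[N-:6]`, the methylene carbon C3 is double-bonded to N4, which carries a formal positive charge, and N4 is double-bonded to the terminal atom N6, which carries a formal negative charge. In the alkene `C[C:7](C)=[CH:2]CC(C)C`, a double bond joins C2, which bears one hydrogen and an isobutyl group, to C7, which bears two methyl groups. Two bonds must form: C3-C7 and N6-C2. C3-N4 drops to a single bond, and C7-C2 drops to a single bond as well. N4-N6 is drawn double on both sides. The product `CC(C)C[C@@H]1N=NCC1(C)C` has neutral nitrogen atoms, and its new bonds close a ring.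

How high above the separated molecules does the saddle point stand, how much energy lies between the two sides, and how far do these numbers differ from level to level? The saddle point and the minima on both sides were optimised at B3LYP-D3(BJ)/def2-SVP in gas phase, and every other level is a single point on those geometries. What follows is electronic energy at B3LYP-D3(BJ)/def2-SVP in the gas phase, with each barrier counted from the separated molecules, wherever nothing else is named. The calculation places the step at a 17.4 kcal/mol barrier in electronic energy above the separated molecules at B3LYP-D3(BJ)/def2-SVP in the gas phase. For the whole step, the same treatment yields a reaction energy that comes to -31.6 kcal/mol in electronic energy between the separate, relaxed molecules of the two sides at B3LYP-D3(BJ)/def2-SVP in the gas phase.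

The second level, PBE0-D3(BJ)/def2-SVP, shares its basis set with the geometry's own level. Its single point yields a 17.1 kcal/mol barrier in electronic energy above the separated molecules at PBE0-D3(BJ)/def2-SVP//B3LYP-D3(BJ)/def2-SVP in the gas phase. Set against B3LYP-D3(BJ)/def2-SVP, PBE0-D3(BJ)/def2-SVP//B3LYP-D3(BJ)/def2-SVP moves the barrier, counted from the separated molecules, by 0.3 kcal/mol: the two values count as about the same; both barriers are in electronic energy in the gas phase. Between the two sides of the step lies a reaction energy that comes to -39.6 kcal/mol in electronic energy between the separate, relaxed molecules of the two sides at PBE0-D3(BJ)/def2-SVP//B3LYP-D3(BJ)/def2-SVP in the gas phase.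

The third level, ωB97X-D/def2-TZVP, carries another functional and another basis set in its name. Its single point yields a 23.3 kcal/mol barrier in electronic energy above the separated molecules at ωB97X-D/def2-TZVP//B3LYP-D3(BJ)/def2-SVP in the gas phase. Set against B3LYP-D3(BJ)/def2-SVP, ωB97X-D/def2-TZVP//B3LYP-D3(BJ)/def2-SVP raises the barrier, counted from the separated molecules, by 5.9 kcal/mol; both barriers are in electronic energy in the gas phase. Between the two sides of the step lies a reaction energy that comes to -35.1 kcal/mol in electronic energy between the separate, relaxed molecules of the two sides at ωB97X-D/def2-TZVP//B3LYP-D3(BJ)/def2-SVP in the gas phase.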